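Here is case A: `Cc1c(ccc(Nc2ncc3c(n([c:2](=O)[c:1]([c:5]3[CH3:3])-[c:7]3[c:4](Cl)ccc[cH:6]3)C3CCCCC3)n2)c1)N1CCC(CC1)N(C)C`. Read it from the dimethylamino end. That group sits on a piperidine ring, whose nitrogen bonds to a benzene ring carrying a methyl group, and an amine bridge leads from there to a pyrimidine fused to a pyridone ring. The pyridone nitrogen carries a cyclohexyl group, and further around that ring stands C1, bonded to C7 of a chlorophenyl ring. That bond, C1-C7, is the one that turns. The step, each time, is the passage of two linked aromatic rings through a common plane. Of the four atoms beside the axis of case A, C5 bears a methyl group, C2 bears a carbonyl oxygen, C4 bears a chlorine and C6 bears a hydrogen. The origin of the coordinates and energies is OrbMol v2, a neural network potential. Going through the plane brings C5 of case A past C6 and C2 past C4. The twist of one ring against the other of case A reads 9° at the top, against about 80° at the outset and about 90° at the finish. On the edge where C5 of case A faces C6, the closest contact at the top is H3···H6 at 2.07 Å.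

Now take case B: `n1c([cH:12][c:9](-[c:11]2[n:15]cc(c[c:14]2C)C)[c:10](c1)[Cl:13])N1CCn2cc(C(N3CCCC3)=O)nc2C1`. Begin at the pyrrolidine ring, whose nitrogen belongs to an amide. The amide carbonyl sits on an imidazole fused to a saturated ring, and a nitrogen of that saturated ring bonds to a chlorinated pyridine. C9 of this pyridine bonds to C11 of a second pyridine carrying two methyl groups, and C9-C11 is the bond that turns here. Around C9-C11 of case B, C12 bears a hydrogen, C10 bears a chlorine, N15 is bare and C14 bears a methyl group. At the top C10 of case B faces N15 and C12 faces C14. At the top the twist of one ring against the other of case B comes to 1°; it is about 70° at the outset and about 70° at the finish. Where C10 of case B passes N15, Cl13···N15 closes to 2.83 Å at the top.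

Last comes case C: `CCC(Nc1n[c:23]([O:22]C)[c:19]([n:18]c1OC)-[c:17]1[c:16](cc(c[cH:20]1)Cl)Cl)CC`. This walk opens at a pentyl group held by its middle carbon, with an ethyl arm on each side, and that carbon hangs from an amine nitrogen on a pyrazine ring. The pyrazine carries two methoxy groups, and its C19 bonds to C17 of a dichlorophenyl ring. Around C19-C17 of case C, C23 bears a methoxy group, N18 is bare, C16 bears a chlorine and C20 bears a hydrogen. At the top C23 of case C faces C20 and N18 faces C16. The twist about C19-C17 of case C is about 55° at the outset, 0° at the top and about 55° at the finish. On the edge where C23 of case C faces C20, the closest contact at the top is O22···H20 at 1.99 Å.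

With all three drawn, here is your question again: how do the barriers rank? The scale is gas-phase electronic energy, from the starting minimum. The turn in the pyridone compound passes through a saddle point 29.0 kcal/mol above the start for case A. The other molecules give a climb of 12.2 kcal/mol to the saddle point for case B and a climb of 6.7 kcal/mol to the saddle point for case C. A single starting conformer stands behind each barrier. End minus start of case A comes to 0.1 kcal/mol, and the two count as level. Ranked by rising barrier: case C, case B, case A. The end of case B lies 1.2 kcal/mol above the start. The potential was built to copy ωB97M-V with def2-TZVPD. End minus start of case C is 0.1 kcal/mol, too little to call one the lower. One way over the top was computed for each molecule, and others may exist. Keep the drawings in view as you read that order, with their different rings and groups around each turning bond. These are different molecules, so a gap in barrier need not come from the axis alone.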